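`C[CH3:3].O=[N+]([O-])[C:1](O)=[O:9]`

The bonds in question are C3-C1, H3-O9, C3-H3 and C1-O9, in the reaction `C[CH3:3].O=[N+]([O-])[C:1](O)=[O:9]>>C[CH2:3][C:1](O)([N+](=O)[O-])[OH:9]`. A carbon-carbon bond forms, a hydrogen-oxygen bond forms, a carbon-hydrogen bond breaks and a carbon-oxygen double bond becomes a single bond: this step and the other members of its class, steps that start from two molecules, taken from a public data set and computed anew, share this pattern of bonds. In the steps of one class the same bonds change and the same ones share an atom; the members have at most 10 non-hydrogen atoms.

What does each molecule bring to these bonds? The first is ethane, two carbons joined by a single bond. C3 is one of them and bears three hydrogens, H3 among them.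

The second molecule is a carboxylic acid with a nitro group on its carbon. Its one carbon, C1, bears no hydrogen. Three groups sit on C1: the doubly bonded oxygen O9, a hydroxyl group and the nitro group, joined through a nitrogen with a formal positive charge. One oxygen of that group carries a formal negative charge.

What happens at the reacting atoms? At C3, the bond C3-H3 breaks and the new bond C3-C1 forms. At O9, the new bond H3-O9 forms, and C1-O9 drops to a single bond.

What shape do these atoms take at the saddle point? C3, H3, O9 and C1 form a ring of four atoms there.

What is new in the product? The two molecules are now one. C1 bears an ethyl group through C3, the nitro group and two hydroxyl groups, one of which is O9 with the former H3.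

The two barriers told here count from the separated molecules; in this class two molecules meet at the saddle point; all at B3LYP-D3(BJ)/def2-SVP in the gas phase, the geometries and harmonic frequencies too. At absolute zero the vibrations still hold energy, the zero-point energy; its change up to the saddle point corrects the electronic barrier. With zero-point energy the barrier of this step reads 70.4 kcal/mol, in electronic energy 72.8 kcal/mol: they differ by the correction, -2.4 kcal/mol. In the 86 steps counted for this class the median correction is -2.0 kcal/mol, four in five from -2.9 kcal/mol to -1.0 kcal/mol; this step's correction lies inside that range. For a further step of the class: its electronic barrier less 2.0 kcal/mol, margin 1.0 kcal/mol: enough in at least four of five counted steps. 72.8 kcal/mol less 2.0 kcal/mol leaves 70.8 kcal/mol; computed: 70.4 kcal/mol; the gap, 0.4 kcal/mol, lies inside the margin.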